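`CO[C:6]1=[N:7][C@H:3](C2OCCO2)[CH2:1]1>>CO[C:6](/[N:7]=[CH:3]/C1OCCO1)=[CH2:1]`

`CO[C:6]1=[N:7][C@H:3](C2CCCC2)[CH2:1]1>>CO[C:6](/[N:7]=[CH:3]/C1CCCC1)=[CH2:1]`

As drawn, from left to right, either reaction is a four-electron ring opening of a 1-azetine.

The core stays the same in the 1,3-dioxolan-2-yl member and the cyclopentyl member: a four-membered ring of three carbons and one nitrogen. Going round it, C6 carries a methoxy group and is double-bonded to N7, N7 is single-bonded to C3, C3 is bonded to the methylene carbon C1, and C1 closes the ring back to C6. C3 also carries one hydrogen and the group that varies.

In each reaction C1-C3 breaks and the ring opens. No new bond forms between atoms that were apart. C1-C6 rises to a double bond, N7-C3 rises to a double bond, and C6-N7 drops to a single bond.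

C3 is one end of the breaking bond, so the varied group sits directly on a reacting atom. In the 1,3-dioxolan-2-yl member, that group is a five-membered ring of three carbons and two oxygens, joined through the carbon between the two oxygens. In the cyclopentyl member, it is a five-membered ring of carbons alone.

Each product is an open chain: a methylene end, the methoxy-bearing carbon, the nitrogen, and an imine carbon that holds the varied group.

No structure is optimised anew for either level: the geometries are those of B3LYP-D3(BJ)/def2-SVP; no lower barrier is named where the two lie within 1.0 kcal/mol; both members' barriers are counted from the reactant at its lowest located minimum; all barriers here are electronic energies in the gas phase.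

The barriers at B3LYP-D3(BJ)/def2-SVP are 38.1 kcal/mol for the 1,3-dioxolan-2-yl member and 33.4 kcal/mol for the cyclopentyl member: the two lie 4.7 kcal/mol apart, and the cyclopentyl member has the lower barrier.

At B3LYP-D3(BJ)/def2-TZVP the calculation gives 36.0 kcal/mol for the 1,3-dioxolan-2-yl member and 32.4 kcal/mol for the cyclopentyl member; the gap is 3.6 kcal/mol, and the lower barrier is the cyclopentyl member's.

Set against B3LYP-D3(BJ)/def2-SVP, B3LYP-D3(BJ)/def2-TZVP moves the 1,3-dioxolan-2-yl member's barrier by -2.1 kcal/mol and the cyclopentyl member's by -1.0 kcal/mol; the gap, the cyclopentyl member's barrier less the 1,3-dioxolan-2-yl member's, goes from -4.7 kcal/mol to -3.6 kcal/mol: a move of 1.1 kcal/mol.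

For the 399 pairs counted in this class, which 336 reactions make up, barriers move by 1.3 kcal/mol in the median, gaps by 0.3 kcal/mol, each taken without its sign; in eight of ten pairs the gap moves by 1.0 kcal/mol at most; 266 of the pairs have a gap that is called at B3LYP-D3(BJ)/def2-SVP: at B3LYP-D3(BJ)/def2-TZVP the order is kept in 243 of these, turned round in none and too close to call in 23; the count takes in this pair too.

With a further pair of the class in view, the gap at B3LYP-D3(BJ)/def2-SVP stands for the gap at B3LYP-D3(BJ)/def2-TZVP, give or take 1.0 kcal/mol in eight cases of ten; against a gap's 0.3 kcal/mol, a barrier's own median move is 1.3 kcal/mol: twice as much or more; these numbers are on the change of level alone, not on how true either level is.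

Here the gap moves by 1.1 kcal/mol, which is beyond the allowance of 1.0 kcal/mol; and the order stands: the lower barrier is the cyclopentyl member's at B3LYP-D3(BJ)/def2-SVP and at B3LYP-D3(BJ)/def2-TZVP.

How often such an estimate holds was counted on some computed cases of the class; for further cases it may hold less often.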